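The forecaster could see the drawn structures, the bonds that change, the level and the medium. It could see no number of the calculation. I begin from the same place. Here is the step as drawn: `C[C:5](C)=[CH2:2].C[CH2:1][NH:4]O>>C/[CH:1]=[N:4]/O.C[CH:5](C)[CH3:2]`. Partner A is `C[CH2:1][NH:4]O`, which bears C1, N4, H1 and H4, and partner B is `[CH2:2]=[C:5](C)C`, which bears C2 and C5.

I read the atoms. C1 carries a methyl group, N4 and H1. N4 carries a hydroxyl group and H4. C5 carries two methyl groups and a double bond to the methylene end C2. In the products the former H1 is bonded to C5 and the former H4 is bonded to C2. Two bonds form, C5-H1 and C2-H4. Two bonds break, H1-C1 and H4-N4. C1-N4 rises to a double bond. C5-C2 drops to a single bond. C1, H1, C5, C2, H4 and N4 make a ring of six atoms at the transition state.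

What would the forecaster make of that? It reasoned that the carbon-hydrogen bond at C1 would be less activated than a nitrogen-hydrogen bond of a diimide. It expected a barrier above those of diimide reductions. The forecaster pictured H1 in flight near the midpoint between C1 and C5. H1-C1 should be stretched at that point, and C5-H1 should still be longer. The forecaster concluded that the transition state would be central.

Now the calculation. Energies are given in electronic energy at ωB97M-V/def2-TZVP//B3LYP-D3(BJ)/def2-SVP in the gas phase, unless something else is named, and a barrier is counted from the complex of the two partners. The path runs in one stage, and its saddle point has a single imaginary frequency of 1433i cm-1. I look at the motion in that mode. Of the stretching of the four forming and breaking bonds in the imaginary mode, H4-N4 makes up 39%. Of the stretching of the four forming and breaking bonds in the imaginary mode, C2-H4 makes up 36%. The step as a whole comes to a reaction energy of -12.7 kcal/mol in electronic energy between the minima at the two ends of the path at ωB97M-V/def2-TZVP//B3LYP-D3(BJ)/def2-SVP in the gas phase.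

What does it cost to bring the partners into shape? The electronic distortion energy of partner A at B3LYP-D3(BJ)/def2-SVP in the gas phase, 47.2 kcal/mol, is larger than that of partner B, 16.4 kcal/mol. Then I ask what holds them at the saddle point. I find an electronic interaction energy of -33.5 kcal/mol between the two distorted partners at the transition state at B3LYP-D3(BJ)/def2-SVP in the gas phase. The climb has two figures. The one I note in passing is a barrier of 30.2 kcal/mol in electronic energy above the separated molecules at B3LYP-D3(BJ)/def2-SVP in the gas phase. The other is a barrier of 45.5 kcal/mol in electronic energy above the complex of the two partners at ωB97M-V/def2-TZVP//B3LYP-D3(BJ)/def2-SVP in the gas phase. The blind forecast of 35.0 kcal/mol for the barrier in electronic energy above the complex of the two partners at ωB97M-V/def2-TZVP//B3LYP-D3(BJ)/def2-SVP in the gas phase was 10.5 kcal/mol too low.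

Now the ring, atom by atom. H1 comes from C1, with H1-C1 at 1.11 Å at the reactant end of the path. Next comes H1-C1 at 1.25 Å at the transition state. The forecast of 1.35 Å for H1-C1 was 0.10 Å too long, which counts as a hit. The bond that H1 is heading for ends with C5-H1 at 1.11 Å at the product end of the path. Next comes C5-H1 at 1.52 Å at the transition state. The forecast of 1.45 Å for C5-H1 was 0.07 Å too short, which counts as a hit.

H4 is the other traveller. It comes from N4, with H4-N4 at 1.02 Å at the reactant end of the path, and next comes H4-N4 at 1.37 Å at the transition state. On C2 it ends with C2-H4 at 1.10 Å at the product end of the path, and the ring has C2-H4 at 1.31 Å at the transition state.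

I want a second gauge, and charges are IAO charges and bond orders are Wiberg bond orders in the IAO basis, at B3LYP-D3(BJ)/def2-SVP. For the forming bonds, the bond order of C2-H4 at the transition state, 0.51, is larger than that of C5-H1, 0.32. For the breaking bonds, the bond order of H4-N4 at the transition state, 0.41, is smaller than that of H1-C1, 0.61.

The frontier orbitals come next. The gap from the HOMO of partner B to the LUMO of partner A at B3LYP-D3(BJ)/def2-SVP, 8.2 eV, is larger than the gap from the HOMO of partner A to the LUMO of partner B at B3LYP-D3(BJ)/def2-SVP, 6.9 eV. Which way does charge go? Partner A has given up 0.07 e of charge at the transition state, and partner B has taken up 0.07 e of charge at the transition state. On the receiving end, C2 goes from -0.33 e on C2 at the reactant end of the path to -0.40 e on C2 at the transition state.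

How far has each bond come? C5-H1 has made 34% of its change in bond order, and C2-H4 has made 52% of its change in bond order. H1-C1 has made 35% of its change in bond order, and H4-N4 has made 54% of its change in bond order. The four forming and breaking bonds have made 44% of their change in bond order on average. The blind forecast that the transition state would be central holds: the saddle point is central.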